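Problem. Take the reaction `C[N:9]1C[CH:2]1C.O=[C:7]=[O:3]>>C[N:9]1C[CH:2](C)[O:3][C:7]1=O`, in which an N-methyl aziridine bearing a methyl group on one ring carbon and carbon dioxide give a single cyclic product. How high is the barrier, and what is the reaction energy?

The RGD1 data set gives the saddle point and the energies: electronic energies at B3LYP-D3/TZVP in the gas phase, each side as the set optimised it, each molecule on its own. Ours, on the set's geometries, are the bond orders (Wiberg, IAO basis) and the IAO charges, at B3LYP-D3(BJ)/def2-SVP. The set assigned the saddle point to this reaction with a trained classifier, and it reports no path followed from it at a DFT level.

Which bonds change? The reactant `C[CH:2]1C[N:9]1C` holds a ring of three atoms that contains N9 and C2. The partner `O=[C:7]=[O:3]` brings C7 and O3. In the product `C[CH:2]1C[N:9](C)[C:7](=O)[O:3]1` a ring of five atoms is drawn. N9-C7 forms, C2-O3 forms, and C2-N9 breaks. C2 is the ring carbon that carries the methyl group.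

What shape has the transition state? The reacting atoms N9, C7, O3 and C2 form a ring of four atoms.

How high would one put the barrier from the structures alone? The forecaster reasoned that charge separation without a catalyst or a medium should be costly. It reasoned that oxygen would have to approach C2 from the side that nitrogen leaves, and that this poor geometry should add to the cost. The forecaster thought that the nitrogen's early contact with carbon dioxide would take a little off again.

What lengths would one guess? The forecaster expected C2-N9 to be substantially stretched beyond its ring length. It reasoned that O3 would still have to swing round toward C2, so that C2-O3 should be the longer of the two distances.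

What does the saddle point show? The optimised structure has C2-N9 measuring 2.10 Å at the transition state and C2-O3 measuring 2.44 Å. On the breaking bond: the forecast of 2.15 Å for C2-N9 was 0.05 Å too long, which counts as a hit. The forecast of 2.30 Å for C2-O3 was 0.14 Å too short, which counts as a hit.

How far has each bond come? In shares of bond order, C2-N9 stands at 60% of its change in bond order, and C2-O3 stands at 20% of its change in bond order. At the transition state, N9-C7 is further along than C2-O3.

How high is the climb? The calculation finds a 42.7 kcal/mol barrier above the separate reactants. As for the height, the blind forecast of 48.0 kcal/mol for the barrier was 5.3 kcal/mol too high.

What of the product side? The step comes with a -22.6 kcal/mol reaction energy. The way back has a reverse barrier above the product that comes to 65.3 kcal/mol.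

In short: a barrier of 42.7 kcal/mol above the separate reactants at B3LYP-D3/TZVP; a reaction energy of -22.6 kcal/mol at B3LYP-D3/TZVP.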